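`C/[CH:2]=[S+:3]/[O-:1].C[C:4]#[C:8]Br>>C[C@@H:2]1[S:3][O:1][C:4](C)=[C:8]1Br`

`C/[CH:2]=[S+:3]/[O-:1].C[C:4]#[C:8]c1ccoc1>>C[C@@H:2]1[S:3][O:1][C:4](C)=[C:8]1c1ccoc1`

One class holds both reactions shown: taken from left to right as drawn, either one is a 1,3-dipolar cycloaddition of a sulfine (a thiocarbonyl oxide) to an alkyne.

The bromo member and the 3-furyl member start from one and the same sulfine on the left-hand side: C2 carries a methyl group and a hydrogen and is double-bonded to S3, and S3 carries O1, with a formal plus charge on S3 and a formal minus charge on O1. Its partner on the left-hand side is an alkyne with a methyl group on C4 and the varied group on C8. On the right-hand side of each reaction stands one neutral ring of five atoms, running C2, S3, O1, C4, C8. The right-hand side has two bonds that the left-hand side lacks: C2-C8 forms and O1-C4 forms. No bond is gone altogether. C2-S3 drops to a single bond, and the triple bond C8-C4 drops to a double bond. The formal charges on S3 and O1 are gone. The one group that changes is the substituent on C8: a bromine atom in the bromo member, and a 3-furyl group, joined through a ring carbon, in the 3-furyl member. On both sides that group sits directly on C8, one of the atoms whose bonds change, and on the right-hand side C8 is the ring atom between C2 and C4.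

The structures of reactants and products were optimised once, at B3LYP-D3(BJ)/def2-SVP, and their harmonic frequencies come from that level too; only the kind of energy changes; level and medium stay B3LYP-D3(BJ)/def2-SVP and the gas phase; a difference of 1.0 kcal/mol or less is too close to call; above that, the lower reaction energy is the more negative or less positive one; either member's reaction energy is a difference between the separate, relaxed molecules of the two sides: right-hand side less left-hand side; a molecule's zero-point-corrected energy takes in, beside the electronic energy, the energy that its harmonic vibrations keep at absolute zero. The bromo member's reaction energy in electronic energy amounts to -69.8 kcal/mol, the 3-furyl member's to -62.6 kcal/mol; the difference comes to 7.2 kcal/mol, and the lower value belongs to the bromo member. In the zero-point-corrected energy the bromo member shows a reaction energy of -65.6 kcal/mol, the 3-furyl member one of -58.2 kcal/mol, so that the bromo member lies 7.4 kcal/mol lower. Subtracting the bromo member's reaction energy from the 3-furyl member's gives the energy of a formal exchange: the 3-furyl member's reaction forwards, the bromo member's backwards. From electronic energy to the zero-point-corrected energy, +4.2 kcal/mol is the shift of the bromo member's reaction energy and +4.4 kcal/mol that of the 3-furyl member's; with its sign, the difference is +7.2 kcal/mol before and +7.4 kcal/mol after the change, 0.2 kcal/mol apart. The count for this class covers 566 pairs built from 461 reactions: this change of the kind of energy shifts a reaction energy by 4.3 kcal/mol and the difference within a pair by 0.2 kcal/mol, median sizes; in eight pairs out of ten the difference changes by at most 0.3 kcal/mol; for the 435 pairs that can be ranked in electronic energy, the ranking in the zero-point-corrected energy is the same in 422, reversed in none and too close to call in 13; this pair is part of that count. For a pair of the class that was not counted, no correction is applied: the difference in electronic energy is taken over in the zero-point-corrected energy, and eight times out of ten that misses by 0.3 kcal/mol or less; in 422 of the 435 ranked pairs the lower member stays the same; the 0.2 kcal/mol of a difference compares with 4.3 kcal/mol for a reaction energy on its own: at least double; agreement between the two settings is counted; the accuracy of the harmonic treatment is a separate matter. For this pair the rule is off by 0.2 kcal/mol, a miss within the 0.3 kcal/mol that covers eight pairs in ten; and the bromo member keeps the lower reaction energy from electronic energy to the zero-point-corrected energy.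

How often such an estimate holds was counted on some computed cases of the class; for further cases it may hold less often.

A basis as small as def2-SVP describes oxidised sulfur poorly. B3LYP-D3(BJ)/def2-SVP puts the electronic reaction energies too low: on the same geometries ωB97M-V/def2-TZVP gives -58.2 kcal/mol for the bromo member and -51.4 kcal/mol for the 3-furyl member.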